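I start with the drawing: `C1[CH:7]=[CH:1][CH:6]=[CH:5]1.C[C:2]#[C:4]C#N>>C[C:2]1=[C:4](C#N)[C@H:5]2C[C@@H:7]1[CH:1]=[CH:6]2`. C2 carries a methyl group. C4 carries the cyano group. C7 and C5 bear only hydrogen, and they sit in a five-membered ring, each joined to its methylene carbon. Two bonds form: C7-C2 and C5-C4. C7-C1 drops to a single bond. C6-C5 drops to a single bond. C1-C6 rises to a double bond. C2-C4 is drawn triple on the left and double on the right.

As drawn, from left to right, this step is a Diels-Alder reaction with an alkyne as the dienophile.

At the saddle point the reacting atoms form a ring of six atoms. The calculation optimised that saddle point and the minima on both sides at B3LYP-D3(BJ)/def2-SVP. Every other level I use is a single point on those geometries. Two questions stay open for me now. How far does the barrier differ from level to level? What does each level give for the reaction energy?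

What follows is electronic energy at B3LYP-D3(BJ)/def2-SVP in the gas phase, with each barrier counted from the separated molecules, wherever nothing else is named.

I take the shifts before the barriers, and I begin with one single point. Here, in electronic energy in the gas phase, the change from B3LYP-D3(BJ)/def2-SVP to M06-2X/6-31G(d)//B3LYP-D3(BJ)/def2-SVP raises the barrier, counted from the separated molecules, by 1.9 kcal/mol. I swap the basis set, and in electronic energy in the gas phase, the change from B3LYP-D3(BJ)/def2-SVP to M06-2X/6-311+G(d,p)//B3LYP-D3(BJ)/def2-SVP raises the barrier, counted from the separated molecules, by 3.3 kcal/mol. Now I swap the functional and keep that basis set, and in electronic energy in the gas phase, the change from B3LYP-D3(BJ)/def2-SVP to ωB97X-D/6-311+G(d,p)//B3LYP-D3(BJ)/def2-SVP raises the barrier, counted from the separated molecules, by 5.2 kcal/mol. Then I swap the basis set once again, and in electronic energy in the gas phase, the change from B3LYP-D3(BJ)/def2-SVP to ωB97X-D/def2-TZVP//B3LYP-D3(BJ)/def2-SVP raises the barrier, counted from the separated molecules, by 6.5 kcal/mol.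

Now the barriers themselves, in the same order. My starting point is a barrier of 13.9 kcal/mol above the separated molecules, in electronic energy at B3LYP-D3(BJ)/def2-SVP in the gas phase. The first single point comes to a barrier of 15.8 kcal/mol above the separated molecules, in electronic energy at M06-2X/6-31G(d)//B3LYP-D3(BJ)/def2-SVP in the gas phase. The second yields a barrier of 17.2 kcal/mol above the separated molecules, in electronic energy at M06-2X/6-311+G(d,p)//B3LYP-D3(BJ)/def2-SVP in the gas phase. The third brings me to a barrier of 19.1 kcal/mol above the separated molecules, in electronic energy at ωB97X-D/6-311+G(d,p)//B3LYP-D3(BJ)/def2-SVP in the gas phase. The fourth leaves me with a barrier of 20.4 kcal/mol above the separated molecules, in electronic energy at ωB97X-D/def2-TZVP//B3LYP-D3(BJ)/def2-SVP in the gas phase.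

That leaves the second question, and I keep the same order of levels. I begin with a -35.4 kcal/mol reaction energy between the separate, relaxed molecules of the two sides, in electronic energy at B3LYP-D3(BJ)/def2-SVP in the gas phase. The first single point comes to a -39.5 kcal/mol reaction energy between the separate, relaxed molecules of the two sides, in electronic energy at M06-2X/6-31G(d)//B3LYP-D3(BJ)/def2-SVP in the gas phase. The second yields a -35.5 kcal/mol reaction energy between the separate, relaxed molecules of the two sides, in electronic energy at M06-2X/6-311+G(d,p)//B3LYP-D3(BJ)/def2-SVP in the gas phase. The third brings me to a -37.8 kcal/mol reaction energy between the separate, relaxed molecules of the two sides, in electronic energy at ωB97X-D/6-311+G(d,p)//B3LYP-D3(BJ)/def2-SVP in the gas phase. The fourth leaves me with a -36.3 kcal/mol reaction energy between the separate, relaxed molecules of the two sides, in electronic energy at ωB97X-D/def2-TZVP//B3LYP-D3(BJ)/def2-SVP in the gas phase.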